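`c1ccc([N+:1](=[CH2:2])[O-:8])cc1.C/[CH:9]=[CH:6]\[N+](=O)[O-]`

One partner has a phenyl ring on the positively charged N1, which also carries the negatively charged O8 and a double bond to the methylene carbon C2. In the other partner, C9 and C6 are joined by a double bond, with a methyl group on C9 and a nitro group on C6. As drawn, the step is `c1ccc([N+:1](=[CH2:2])[O-:8])cc1.C/[CH:9]=[CH:6]\[N+](=O)[O-]>>C[C@H:9]1[CH2:2][N:1](c2ccccc2)[O:8][C@H:6]1[N+](=O)[O-]`.

As drawn, from left to right, this step is a 1,3-dipolar cycloaddition of a nitrone to an alkene.

The new bonds are C2-C9 and O8-C6, which close a five-membered ring of N1, C2, C9, C6 and O8. C2-N1 and C9-C6 each drop to a single bond.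

What might the structures say about the climb? The forecaster reasoned that a nitro acceptor would narrow the gap between the reacting orbitals. The barrier should then sit below that of an unactivated alkene. The methyl group on C9 was expected to raise it a little. The forecaster thought the functional would treat the compact transition state favourably.

And the overall energy change? The forecaster reasoned that trading two pi bonds for two sigma bonds would carry the step downhill. The conjugation lost in both partners should temper that.

How high is the saddle point? Here the level is ωB97M-V/def2-TZVP//B3LYP-D3(BJ)/def2-SVP in the gas phase, energies are told in electronic energy and a barrier is measured from the separated molecules, save where something else is named. The blind forecast of 12.0 kcal/mol for the barrier in electronic energy above the separated molecules at ωB97M-V/def2-TZVP//B3LYP-D3(BJ)/def2-SVP in the gas phase came out 4.7 kcal/mol too high. The calculation finds a 7.3 kcal/mol barrier above the separated molecules, in electronic energy at ωB97M-V/def2-TZVP//B3LYP-D3(BJ)/def2-SVP in the gas phase.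

What happens when the kind of energy changes? Adding zero-point energy gives a 9.0 kcal/mol barrier above the separated molecules, in electronic energy with zero-point energy at ωB97M-V/def2-TZVP//B3LYP-D3(BJ)/def2-SVP in the gas phase. Enthalpy comes to an 8.4 kcal/mol barrier above the separated molecules, in enthalpy at ωB97M-V/def2-TZVP//B3LYP-D3(BJ)/def2-SVP in the gas phase. Harmonic free energy brings a 22.4 kcal/mol barrier above the separated molecules, in free energy (harmonic, 1 atm) at ωB97M-V/def2-TZVP//B3LYP-D3(BJ)/def2-SVP in the gas phase. The low-mode treatment after Grimme gives a 23.0 kcal/mol barrier above the separated molecules, in free energy (low modes after Grimme, 1 atm) at ωB97M-V/def2-TZVP//B3LYP-D3(BJ)/def2-SVP in the gas phase.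

A standard state for dissolved molecules is a fixed molar concentration, the reference at which each free energy is counted. On that footing, the harmonic treatment yields a 20.6 kcal/mol barrier above the separated molecules, in free energy (harmonic, 1 M) at ωB97M-V/def2-TZVP//B3LYP-D3(BJ)/def2-SVP in the gas phase. The Grimme treatment yields a 21.1 kcal/mol barrier above the separated molecules, in free energy (low modes after Grimme, 1 M) at ωB97M-V/def2-TZVP//B3LYP-D3(BJ)/def2-SVP in the gas phase.

Where does the count start? The partners also form a complex at the reactant end of the path. From that minimum, the calculation has a 13.0 kcal/mol barrier above the complex of the two partners, in electronic energy at ωB97M-V/def2-TZVP//B3LYP-D3(BJ)/def2-SVP in the gas phase. The molar free energy from the same zero is a 16.0 kcal/mol barrier above the complex of the two partners, in free energy (harmonic, 1 M) at ωB97M-V/def2-TZVP//B3LYP-D3(BJ)/def2-SVP in the gas phase.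

Where does the step lead? The blind forecast of -27.0 kcal/mol for the reaction energy in electronic energy between the separate, relaxed molecules of the two sides at ωB97M-V/def2-TZVP//B3LYP-D3(BJ)/def2-SVP in the gas phase came out 15.2 kcal/mol too high. The step has a -42.2 kcal/mol reaction energy between the separate, relaxed molecules of the two sides, in electronic energy at ωB97M-V/def2-TZVP//B3LYP-D3(BJ)/def2-SVP in the gas phase. The path shows a -36.3 kcal/mol reaction energy between the minima at the two ends of the path, in electronic energy at ωB97M-V/def2-TZVP//B3LYP-D3(BJ)/def2-SVP in the gas phase. The geometry level gives a -30.1 kcal/mol reaction energy between the minima at the two ends of the path, in electronic energy at B3LYP-D3(BJ)/def2-SVP in the gas phase.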